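Notes to self, reading this one off the drawing: `CC(C)C[C:2]([CH2:3]C(C)C)=[O+:1][O-:9]>>CC(C)C/[C:2](=[CH:3]/C(C)C)[O:1][OH:9]`. The central carbon C2 carries two isobutyl groups and a double bond to O1. O1 carries the formal positive charge and is bonded on to O9, the end oxygen, which carries the formal negative charge; the molecule as a whole is neutral. One of the two isobutyl groups is attached through C3, a methylene carbon that bears an isopropyl group and two hydrogens, one of them named H3. The chain from C3 to O9 runs through C2 and O1. The step drawn here, read from left to right, is a 1,4-shift of a hydrogen from the syn alkyl group of a carbonyl oxide to its end oxygen. H3 is the hydrogen that shifts: H3-C3 breaks and H3-O9 forms. C3-C2 rises to a double bond. C2-O1 drops to a single bond. The product, `CC(C)/[CH:3]=[C:2](/CC(C)C)[O:1][OH:9]`, is an alkene carrying a hydroperoxide group: C2 now bears the other isobutyl group and O1, C3 bears the isopropyl group and one hydrogen, O9 bears the former H3, and both oxygens have lost their formal charges. The geometries come from B3LYP-D3(BJ)/def2-SVP; the barriers, electronic energies in the gas phase, count from the reactant at its lowest located minimum. 18.7 kcal/mol at M06-2X/def2-TZVP, 17.9 kcal/mol at ωB97M-V/def2-TZVP: this step's barrier moves by -0.8 kcal/mol between the two. Computed alike, 63 steps of its class show a median move of -1.0 kcal/mol; eight of ten of those steps lie between -1.2 kcal/mol and -0.7 kcal/mol: this step lies inside that span. In eight of ten or more of these steps the class's median, added to the barrier at M06-2X/def2-TZVP, gave the barrier at ωB97M-V/def2-TZVP to within 0.3 kcal/mol: on a next step of the class computed alike allow for that much. Left as it stands, this step's 18.7 kcal/mol at M06-2X/def2-TZVP lies 0.8 kcal/mol from its barrier at ωB97M-V/def2-TZVP; the median puts the sum at 17.7 kcal/mol, a distance of 0.2 kcal/mol: within the allowance. This step is itself among the 63 steps counted.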